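Bonds to make and break in `C[C:9](=[O:6])[C@H:3](c1cccnc1)[SiH:5](C)C>>C/[C:9]([O:6][SiH:5](C)C)=[CH:3]/c1cccnc1`: Si5-O6 has to form and Si5-C3 has to break. The step drawn here, read from left to right, is a 1,3-shift of a silyl group from carbon to oxygen. In the same step, C3-C9 rises to a double bond and C9-O6 drops to a single bond.

Reactant, atom by atom. It is a ketone: C9 is the carbonyl carbon, double-bonded to O6, and it also carries a methyl group and C3. C3 is a stereocentre with four different substituents: C9, one hydrogen, a pyridine ring and Si5. The pyridine is a six-membered ring attached through a carbon that has the ring nitrogen meta to it, and that nitrogen bears no substituent. Si5 carries two methyl groups and one hydrogen, and its fourth bond goes to C3. O6 has no bond other than its double bond to C9.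

Note for later: the silicon keeps its methyl groups and its hydrogen, the pyridine ring stays as drawn, and the methyl group stays on C9.

The product is a silyl enol ether. New in it are the double bond between C3 and C9 and the link from O6 to Si5. C3 now bears one hydrogen and the pyridine ring, C9 bears the methyl group and O6, and O6 bridges C9 and Si5. As drawn, the methyl group and the pyridine ring lie trans across the double bond, and the stereocentre at C3 is gone.

On geometries from B3LYP-D3(BJ)/def2-SVP throughout: electronic energies in the gas phase, with barriers from the reactant at its lowest located minimum. At B3LYP/def2-SVP this step's barrier is 35.0 kcal/mol, at B3LYP-D3(BJ)/def2-SVP 35.0 kcal/mol: a move by 0.0 kcal/mol. In its class, 83 steps computed alike, the same change comes to +1.0 kcal/mol in the median and to between +0.1 kcal/mol and +1.7 kcal/mol in eight of ten: this step lies under the lower end of that span. In eight of ten or more of these steps the class's median, added to the barrier at B3LYP/def2-SVP, gave the barrier at B3LYP-D3(BJ)/def2-SVP to within 0.9 kcal/mol: on a next step of the class computed alike allow for that much. On this step itself 35.0 kcal/mol with the median added gives 36.0 kcal/mol, 1.0 kcal/mol from the 35.0 kcal/mol at B3LYP-D3(BJ)/def2-SVP: outside that allowance; with nothing added the two barriers lie 0.0 kcal/mol apart; this step is one of the 83 steps counted.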